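On seeing the two structures, the forecaster thought of a cycloaddition in which a three-atom unit closes onto a triple bond. The drawn molecules say this much: partner A is `[CH2:8]=[N+:9]([O-:5])CC`, which bears O5, C8 and N9, and partner B is `[CH:4]#[C:7]C(C)=O`, which bears C4 and C7. C8-C7 forms and O5-C4 forms, and the product `CC[N:9]1[CH2:8][C:7](C(C)=O)=[CH:4][O:5]1` holds a ring of five atoms. The acetyl group sits on C7, while C4 carries only a hydrogen.

What height of barrier would follow from that? The forecaster reasoned that the acetyl group would pull down the empty orbital of the alkyne and so help the addition. It reasoned as well that a linear alkyne would have to bend, and it expected the climb to land in a middle range.

Which of the two new bonds would stand tighter at the saddle point? The forecaster argued that the oxygen end carries the charge and that the terminal carbon would be open to approach, so the oxygen-carbon contact should be the shorter one. The forecaster pictured the carbon-carbon contact next to the acetyl group as the longer of the two. With both contacts expected to stand long against their final values, and with an addition expected to release much energy, the forecaster concluded that the transition state would be early.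

Now to what has to be known, item by item. The geometry comes before anything else, and the carbon-carbon contact is the place to begin. The optimised saddle point has C8-C7 at 2.31 Å at the transition state, against C8-C7 at 1.51 Å at the product end of the path. On that distance, the blind forecast of 2.30 Å for C8-C7 at the transition state is 0.01 Å shorter than the calculated value and counts as a hit.

What of the contact at the oxygen end? Here the same structure shows O5-C4 at 1.91 Å, and the path closes with O5-C4 at 1.33 Å at the product end of the path. The blind forecast of 2.15 Å for O5-C4 at the transition state is 0.24 Å longer than the calculated value.

Lengths alone do not say how much bonding is present, and a measure must be agreed upon: the charges are IAO charges and the bond orders are of Wiberg's kind, in the IAO basis, at B3LYP-D3(BJ)/def2-SVP. By that measure the saddle point carries a C8-C7 bond order of 0.27 at the transition state and an O5-C4 bond order of 0.43. How much of the whole change is that? For the carbon-carbon bond, C8-C7 has made 26% of its change in bond order; for the other, O5-C4 has made 36% of its change in bond order. Across the pair, on average the two forming bonds stand at 31% of their change in bond order. Concerning the place of the saddle point along the path: the blind forecast that the transition state would be early holds: this is an early transition state.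

Does charge pass between the molecules at this point? In the calculation, partner A has given up 0.14 e of charge at the transition state. The orbital energies can be asked about the same matter, and the gap from the HOMO of partner A to the LUMO of partner B at B3LYP-D3(BJ)/def2-SVP, 4.3 eV, is smaller than the gap from the HOMO of partner B to the LUMO of partner A at B3LYP-D3(BJ)/def2-SVP, 6.7 eV.

What remains is the energy, and a convention is needed before any value means something: energies are given in electronic energy at ωB97M-V/def2-TZVP//B3LYP-D3(BJ)/def2-SVP in the gas phase, unless something else is named, and a barrier is counted from the complex of the two partners. What does it cost to bend each molecule? The analysis of the saddle point assigns 11.2 kcal/mol of electronic energy to distort partner A into its transition-state shape at B3LYP-D3(BJ)/def2-SVP in the gas phase. For the alkyne it assigns 9.7 kcal/mol of electronic energy to distort partner B into its transition-state shape at B3LYP-D3(BJ)/def2-SVP in the gas phase. Set against these stands an electronic interaction energy of -19.1 kcal/mol between the two distorted partners at the transition state at B3LYP-D3(BJ)/def2-SVP in the gas phase. Where does the path end? It ends with a -50.7 kcal/mol reaction energy in electronic energy between the minima at the two ends of the path at ωB97M-V/def2-TZVP//B3LYP-D3(BJ)/def2-SVP in the gas phase. How high is the climb itself? The computed answer is a barrier of 13.5 kcal/mol in electronic energy above the complex of the two partners at ωB97M-V/def2-TZVP//B3LYP-D3(BJ)/def2-SVP in the gas phase. As to that height, the blind forecast of 13.0 kcal/mol for the barrier in electronic energy above the complex of the two partners at ωB97M-V/def2-TZVP//B3LYP-D3(BJ)/def2-SVP in the gas phase lies 0.5 kcal/mol under the calculated value and counts as a hit.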